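I read the reaction as drawn: `CC(OC(=O)NC[C@@]1(O)C[N:4](CC(C)C)[C@@H](C1)C(NC(C)(C)C)=O)(C)C.[CH3:3][Br:2]>>CC(C)C[N@@+:4]1([CH3:3])C[C@](O)(CNC(=O)OC(C)(C)C)C[C@H]1C(=O)NC(C)(C)C.[Br-:2]`. N4 is a tertiary amine nitrogen. It carries an isobutyl group and two ring carbons. The ring of the substrate has five atoms. One ring neighbour of N4 is a methylene carbon. The other ring neighbour bears the tert-butyl amide. C3 carries three hydrogens and Br2. N4-C3 forms. C3-Br2 breaks. In the product N4 bears a positive charge, and Br2 stands alone as bromide.

What happens here is a substitution of halide by a tertiary amine.

I have one saddle point and several open questions. What is the barrier? In which kind of energy? Counted from where? I fix my terms now: numbers mean gas-phase electronic energy, counted from the separated molecules, unless said otherwise. Both energies and geometries are those of a neural network potential, OrbMol v2. For this saddle point I write down a barrier of 21.6 kcal/mol above the separate molecules, in electronic energy. The barrier is that of a single initial conformer.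

Next, the kind of energy. I move straight to free energy. Low modes after Grimme means that each vibration's entropy is placed between that of a harmonic oscillator and that of a free rotor, closer to the rotor the softer the vibration, while zero-point energy and enthalpy stay harmonic. The barrier measured from the separated molecules rises by 13.5 kcal/mol as free energy (Grimme's treatment of low modes, at 298 K and 1 atm) replaces electronic energy. My free-energy figure for the saddle point is a barrier of 35.1 kcal/mol above the separate molecules, in free energy.

Now the zero. The separate molecules are one choice. The two partners bound to each other are another. Back in electronic energy, I write down a barrier of 27.6 kcal/mol above the partners' complex, in electronic energy. From the two partners' complex the electronic barrier is 6.0 kcal/mol higher than from the separated molecules. In free energy, I write down a barrier of 30.3 kcal/mol above the partners' complex, in free energy. The potential stands in for ωB97M-V/def2-TZVPD.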